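A: Start from the drawing, `C/[CH:8]=[CH:4]/[CH2:2][O:3]/[CH:5]=[CH:6]/C(N)=O`. C2 is a methylene group between C4 and O3. C8 carries a methyl group, C6 carries the primary amide group, and C5 sits between O3 and C6.
B: And the far side, `C[C@@H:8]([CH:4]=[CH2:2])[C@H:6](C(N)=O)[CH:5]=[O:3]`?
A: C6-C8 forms and O3-C2 breaks. C5-O3 rises to a double bond, giving an aldehyde, and C2-C4 rises to a double bond, giving a vinyl end. C6-C5 drops to a single bond and C4-C8 drops to a single bond.
B: The reacting atoms form a ring of six atoms at the saddle point, and the located shape is a boat. How high is the climb, and how many different numbers can be quoted for it?
A: A convention comes before any number: unless something else is named, an energy here is an electronic energy at ωB97M-V/def2-TZVP on geometries from B3LYP-D3(BJ)/def2-SVP in the gas phase, and a barrier is counted from the reactant at its lowest located minimum.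
B: Then the bare value.
A: The calculation finds a barrier of 35.4 kcal/mol in electronic energy above the reactant at its lowest located minimum at ωB97M-V/def2-TZVP//B3LYP-D3(BJ)/def2-SVP in the gas phase.
B: What does the zero-point energy do to it?
A: On that point, going from electronic energy to electronic energy with zero-point energy at B3LYP-D3(BJ)/def2-SVP in the gas phase lowers the barrier, counted from the reactant at its lowest located minimum, by 1.4 kcal/mol.
B: And the enthalpy?
A: Here going from electronic energy to enthalpy at B3LYP-D3(BJ)/def2-SVP in the gas phase lowers the barrier, counted from the reactant at its lowest located minimum, by 2.0 kcal/mol, and the result is a barrier of 33.4 kcal/mol in enthalpy above the reactant at its lowest located minimum at ωB97M-V/def2-TZVP//B3LYP-D3(BJ)/def2-SVP in the gas phase.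
B: Next the free energy, all vibrations harmonic.
A: For this kind, going from electronic energy to free energy (harmonic, 1 atm) at B3LYP-D3(BJ)/def2-SVP in the gas phase moves the barrier, counted from the reactant at its lowest located minimum, by 0.0 kcal/mol, which counts as about the same.
B: What is the treatment of low modes after Grimme?
A: Each vibration's entropy is placed between that of a harmonic oscillator and that of a free rotor, closer to the rotor the softer the vibration is, while zero-point energy and enthalpy stay harmonic.
B: What comes out with it?
A: The computed value is a barrier of 35.0 kcal/mol in free energy (low modes after Grimme, 1 atm) above the reactant at its lowest located minimum at ωB97M-V/def2-TZVP//B3LYP-D3(BJ)/def2-SVP in the gas phase.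
B: From where else can the count start?
A: From the end of the path itself, which yields a barrier of 35.2 kcal/mol in electronic energy above the minimum at the reactant end of the path at ωB97M-V/def2-TZVP//B3LYP-D3(BJ)/def2-SVP in the gas phase.
B: And the other standard state, back with harmonic modes?
A: With that standard state the saddle point stands at a barrier of 35.4 kcal/mol in free energy (harmonic, 1 M) above the reactant at its lowest located minimum at ωB97M-V/def2-TZVP//B3LYP-D3(BJ)/def2-SVP in the gas phase.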